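In the reaction `C[CH:9]=[N+:1]=[N-:2].CC/[CH:4]=[CH:5]/C=O>>CC[C@H:4]1[C@H:9](C)[N:1]=[N:2][C@@H:5]1C=O`, a methyl group and one hydrogen sit on C9, the carbon end of the diazo unit. C9 is bonded to N1, which bears a formal positive charge, and N1 is bonded to the terminal N2, which bears a formal negative charge. The other reactant is an unsaturated aldehyde: C4 carries an ethyl group and one hydrogen, C5 carries a formyl group and one hydrogen, and a carbon-carbon double bond joins the two, with the ethyl and formyl groups drawn trans across it. The atoms C9, N1 and N2 make a chain whose two ends are C9 and N2, and the double bond offers two carbons, C4 and C5. Which end meets which carbon? The product as drawn settles the pairing: C9-C4 is a new bond, and N2-C5 is a new bond. Two bonds form, and none breaks. C9-N1 drops to a single bond, and C4-C5 drops to a single bond. N1-N2 is drawn double in both the reactant and the product, and the product shows no formal charges on N1 and N2. The carbon-oxygen double bond of the formyl group stands unchanged as drawn. The product is a five-membered ring of three carbons and two nitrogens, running C4, C9, N1, N2, C5 and back to C4, with stereocentres at C4, C9 and C5 as drawn. At the saddle point of this step, the reacting atoms form a ring of five atoms, and the carbonyl of the formyl group lies s-cis to the reacting C4-C5 double bond. How high is that saddle point? Energies are electronic, at B3LYP-D3(BJ)/def2-SVP; the barrier is counted from the complex of the two partners; each number in a solvent rests on single points at the gas-phase geometries and is set against the gas phase; 0.5 kcal/mol or less counts as about the same. The calculation gives this step a barrier of 9.4 kcal/mol in the gas phase. Acetonitrile lowers the barrier by 1.4 kcal/mol in the conductor-like model and lowers it by 0.9 kcal/mol in SMD. Toluene lowers the barrier by 0.7 kcal/mol in the conductor-like model and lowers it by 0.1 kcal/mol in SMD: the second counts as about the same as in the gas phase. Of the two solvents in the conductor-like model, acetonitrile gives the lower barrier, by 0.7 kcal/mol. In the product, C5 still carries the formyl group outside the ring, and C4 and C9 still carry the ethyl and methyl groups. By charge is meant the IAO charge. The labelled atoms are C9, N1 and N2 of the diazo unit and C4 and C5 of the alkene; at them C9-C4 and N2-C5 form, C9-N1 drops to a single bond, and C4-C5 drops to a single bond. Signs aside, the labelled atoms bear 0.19 e less charge at the transition state than at the reactant end of the path. In every 100 steps computed alike whose labelled atoms bear over 0.10 e less charge, signs aside, at the transition state, acetonitrile in the conductor-like model lowers the barrier in 31, raises it in 33 and leaves it about the same in 36: this step belongs to the 31 with the lower barrier; in SMD acetonitrile lowers this step's barrier.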